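Look at what sits on the reacting atoms in the drawing: `[CH:2]#[N+:8][NH-:3].COC[C:9]#[CH:4]>>COC[c:9]1[nH:3][n:8][cH:2][cH:4]1`. The step drawn here, read from left to right, is a 1,3-dipolar cycloaddition of a nitrile imine to an alkyne. In the nitrile imine the chain runs C2, N8, N3: C2 carries one hydrogen, N8 carries the formal positive charge and no substituent, and N3 carries one hydrogen and the formal negative charge. In the alkyne the end carbon C4 carries one hydrogen, and C9 carries the methoxymethyl group. Two bonds form: C2-C4 joins the two hydrogen-bearing carbons, and N3-C9 joins the negatively charged nitrogen to the substituted alkyne carbon. The triple bonds C2-N8 and C4-C9 each drop to a double bond in the product as drawn, a five-membered ring with no formal charges, where the methoxymethyl group on C9 stands next to N3. The structures are the gas-phase ones throughout, and a solvent model is laid on them in single-point calculations; each barrier stands above the separated molecules; the barriers told here are electronic energies, all at B3LYP-D3(BJ)/def2-SVP. This step has a barrier of 4.4 kcal/mol in the gas phase and one of 5.6 kcal/mol in a conductor-like polarizable continuum model of toluene; that makes a shift of +1.2 kcal/mol. Among the steps counted for the class, 341 in all, the same change of medium shifts the barrier by +1.2 kcal/mol in the median, and by +0.8 kcal/mol to +1.7 kcal/mol in eight of ten; this step, itself counted, lies within that span. If a further step of this class is in question, add 1.2 kcal/mol to the value in the gas phase, and the result estimates that step's barrier in the conductor-like model of toluene, in most cases within 0.5 kcal/mol, the farthest that the span runs from its median; what the margin covers is the shift's spread among the counted steps, not a model's error. Put to this step, the rule gives 4.4 kcal/mol plus 1.2 kcal/mol, or 5.6 kcal/mol: to the tenth the barrier computed in the conductor-like model of toluene; with nothing added the gap would be 1.2 kcal/mol.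

How often such an estimate holds was counted on some computed cases of the class; for further cases it may hold less often.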